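We put the reaction on the board as drawn: `C=[CH2:8].C[N:5](O)[C:2](=O)O>>C=[CH:8][N:5](C)O.O=[CH:2]O`. Of the three places along the path, is it at the transition state that the nitrogen of the carbamic acid is most positive?

We have ethene beside a carbamic acid whose nitrogen bears a methyl group and a hydroxyl group. The bonds C2-H8 and N5-C8 form, the bonds C8-H8 and N5-C2 break, and the reacting atoms make a ring of four atoms. For the two ethene carbons and the acid, at either end of the path the molecules lie side by side in one complex.

Reactant end of the path, transition state, product end: in that order, the named atoms' IAO charges, at B3LYP-D3(BJ)/def2-SVP, in e: H8 0.13, 0.02, 0.13; C8 -0.28, -0.09, -0.03; N5 -0.01, 0.16, -0.03; C2 0.56, 0.50, 0.42.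

N5 is the nitrogen that holds the methyl group, the hydroxyl group and the carboxyl carbon, and H8 is a hydrogen of ethene; of the three places it is at the transition state that N5 is most positive: by 0.17 e against the reactant end of the path, by 0.19 e against the product end; of the three places it is at the transition state that H8 is most negative: by 0.11 e against the reactant end of the path, by 0.11 e against the product end. C8 is the ethene carbon that starts with H8 attached and ends attached to nitrogen, and on the way to the transition state C8 has become more positive by 0.19 e: the largest such shift among the named atoms.

Again reactant end, transition state, product end of the path: the Wiberg orders (IAO basis, at B3LYP-D3(BJ)/def2-SVP) of the bonds that change: C2-H8 0.00, 0.17, 0.89; N5-C8 0.00, 0.79, 1.12; C8-H8 0.96, 0.65, 0.00; N5-C2 1.19, 0.76, 0.05.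

N5-C8 joins the nitrogen to the vinyl group of the product, while C2-H8 is the carbon-hydrogen bond of the formic acid, and at the transition state N5-C8, which forms, has gone through 70% of its change in bond order, the most among the bonds that form or break, and C2-H8, which forms, through 19%, the least. In the mode that belongs to the single imaginary frequency of 606i cm-1 at the transition state, C2-H8 has the largest share of the stretching of the four forming and breaking bonds: 72%. Reactant end of the path, transition state, product end: in that order, the sum of the Wiberg orders of the changing bonds that end at one atom: N5 (N5-C8 and N5-C2): 1.19, 1.55, 1.17, the transition state's the highest of the three; H8 (C2-H8 and C8-H8): 0.96, 0.82, 0.89, the transition state's neither the lowest nor the highest of the three by as much as 0.10; C8 (N5-C8 and C8-H8): 0.96, 1.44, 1.12, the transition state's the highest of the three. Of every 100 labelled nitrogen and oxygen atoms, in the steps computed for this set as this one was, that have two or more changing bonds and are more positive at the transition state than at either end of the path, the sum of these bonds' orders is highest at the transition state, by 0.10 or more against both ends, in 97, neither highest nor lowest by that much in 2, and lowest in 1; N5 is one of the 97 with the highest sum at the transition state.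

For this exchange of the carboxyl group and the vinyl group, the calculation gives a barrier of 82.5 kcal/mol in electronic energy above the separated molecules at ωB97M-V/def2-TZVP//B3LYP-D3(BJ)/def2-SVP in the gas phase.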